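The first reaction is `CC1C[C:10](C)(O)[C:2]1=O.[OH2:12]>>CC(C[CH:10](C)O)[C:2](=O)[OH:12]`, and the second reaction is `C[CH:4]=[C:8](O)O.C=[CH:1][O:7]N>>C=[CH:1][CH:4](C)[C:8](O)(O)[O:7]N`.

How do the barrier for water opening the four-membered ring ketone and the barrier for the alkene diol adding to the vinyl compound with its oxygen-nitrogen link stand to each other in electronic energy, and how do they stand in free energy?

Take the first reaction. The organic starting material, `CC1C[C:10](C)(O)[C:2]1=O`, is a cyclobutanone. Its ring holds four carbons: the carbonyl carbon C2, the carbon C10 next to it, a methylene group, and a carbon bearing a methyl group that closes back onto C2. C10 carries a methyl group and a hydroxyl group, which makes it a tertiary alcohol carbon with no hydrogen of its own. Alongside it stands plain water, `[OH2:12]`, with O12 as its oxygen and H12 as the hydrogen that takes part. The other hydrogen of water stays on O12 throughout.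

Now the bonds, one at a time. At the carbonyl carbon, C2-O12 forms. Inside the water, O12-H12 breaks. At the alcohol carbon, C10-H12 forms. Between the ketone carbon and the alcohol carbon, the ring bond C10-C2 breaks. That makes two bonds formed and two broken, and at the transition state the reacting atoms C2, C10, O12 and H12 form a ring of four atoms.

What comes out is `C[CH:10](O)CC(C)[C:2](=O)[OH:12]`, an open chain. C2 is now the carbon of a carboxylic acid, holding its old carbonyl oxygen and O12 as the hydroxyl oxygen. C10 keeps its methyl and hydroxyl groups and now bears the former H12, which makes it a secondary alcohol carbon. The ring is gone and the ketone is gone. The pieces of water sit on the two carbons that used to be bonded to each other.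

Turn to the second reaction. The alkene `C[CH:4]=[C:8](O)O` has a methyl group and one hydrogen on C4 and two hydroxyl groups on C8. It meets `C=[CH:1][O:7]N`, which has a vinyl group on oxygen: C1 is the inner vinyl carbon, bound to a terminal methylene group and to O7, and O7 in turn is bound to an amino nitrogen. No ring stands anywhere in this reaction as drawn.

Here C4-C1 forms, C8-O7 forms, C1-O7 breaks, and C8-C4 drops to a single bond. At the transition state the reacting atoms C1, C4, C8 and O7 form a ring of four atoms.

Out comes `C=[CH:1][CH:4](C)[C:8](O)(O)[O:7]N`. The vinyl group now stands on C4, beside the methyl group and the hydrogen. C8 holds its two hydroxyl groups, C4 and O7, and O7 keeps its nitrogen. The vinyl group has changed its oxygen for a carbon, and the oxygen-nitrogen unit has found a new home on C8. The terminal alkene is still there at the end, and the alkene of the diol is gone.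

Laid next to each other, the two drawings share some features. Both reactions put a new carbon-oxygen bond in place, with the oxygen brought in from the partner. Both also make a new bond to carbon at a second site: to hydrogen in the first reaction, to carbon in the second. They part in what is lost, a carbon-carbon ring bond in the first reaction and a carbon-oxygen bond in the second. The first reaction takes a carbon skeleton apart, and the second reaction builds a new branch onto one. Nitrogen appears in the second reaction alone.

In the ring opening, H12 starts on O12 and ends on C10. In the second reaction, the bonds C4-C1, C8-O7, C1-O7 and C8-C4 all join heavy atoms.

Held side by side, one or more of the bonds that form or break in the first reaction end at a hydrogen atom, in the second reaction none does; both start from two molecules and end as one; the two are paired because their electronic barriers lie within 5.0 kcal/mol, their heavy atoms within three, they share no molecule and are not of one class.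

Each barrier is counted from the separated molecules; all stand at ωB97M-V/def2-TZVP on geometries from B3LYP-D3(BJ)/def2-SVP in the gas phase. A frequency calculation at B3LYP-D3(BJ)/def2-SVP gives the zero-point and thermal terms; the temperature is 298.15 K.

The barrier of the first reaction, kind by kind, in kcal/mol: 57.6 (electronic energy), 57.4 (with zero-point energy), 55.8 (enthalpy), 67.7 (free energy, harmonic, 1 atm), 65.8 (free energy, low modes after Grimme, 1 M).

The barrier of the second reaction, kind by kind, in kcal/mol: 54.5 (electronic energy), 55.1 (with zero-point energy), 54.1 (enthalpy), 68.5 (free energy, harmonic, 1 atm), 66.8 (free energy, low modes after Grimme, 1 M).

From 1 atm to 1 M both free-energy barriers fall by 1.9 kcal/mol at 298.15 K (RT ln 24.46): in each reaction two molecules become one saddle point. Apart from the standard state, the last step moves the first reaction's barrier by about 0.0 and the second's by about +0.1 kcal/mol: the low modes' treatment after Grimme.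

In electronic energy the first reaction's barrier is the higher by 3.1 kcal/mol; in free energy (low modes after Grimme, 1 M) the two lie within 1.0 kcal/mol of each other: the gap has closed to within that mark. Zero-point energy gives -0.8, the step to enthalpy -0.6, the step to free energy -2.5 and the last step -0.2 kcal/mol to the first reaction's barrier less the second's: in sum -4.1 kcal/mol, from +3.1 kcal/mol in electronic energy to -1.0 kcal/mol in free energy (low modes after Grimme, 1 M); a plus raises the first reaction's barrier against the second's. Of the four steps the step to free energy moves the gap most; in 42 of every 100 pairs of this kind (a hydrogen at the changing bonds in one reaction alone; both from two molecules to one) chosen as this one is, computed alike, in which one step leads at all, the same step leads. From enthalpy to free energy (harmonic, 1 atm) the second reaction's barrier shifts by +14.4 and the first reaction's by +11.9 kcal/mol; 2.5 kcal/mol lies between the two steps, and the higher one is the second reaction's. The first reaction's step from enthalpy to free energy (harmonic, 1 atm), +11.9 kcal/mol, by its parts: +10.2 from translation, +2.9 from rotation, -1.2 kcal/mol from vibrations. The second reaction's step from enthalpy to free energy (harmonic, 1 atm), +14.4 kcal/mol, by its parts: +10.9 from translation, +5.9 from rotation, -2.4 kcal/mol from vibrations. From the motion of whole molecules (translation and rotation) come 3.7 kcal/mol between the two steps, and 1.2 kcal/mol of that is taken back by the vibrations; the larger of the two differences comes from the motion of whole molecules in 82 of 100 pairs of this kind in which this step leads. In this pair, as in 67 of 100 of its kind, the lower zero-point step is that of the reaction with a hydrogen among the atoms whose bonds form or break; here every pair of the kind is counted, whichever step leads, and only the two zero-point steps are compared.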